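Bonds to make, read off `CC(C)(C)[c:4]1[n:7][n:10][cH:11][n:1][n:5]1.[CH:8]#[CH:2]>>CC(C)(C)[C@:4]12[N:7]=[N:10][C@H:11]([N:1]=[N:5]1)[CH:2]=[CH:8]2`: C4-C8 and C11-C2, and none has to be broken outright.

The step drawn here, read from left to right, is a Diels-Alder reaction of an azine with an alkyne.

Left side first. The azine is a tetrazine, a six-membered ring of four nitrogens and two carbons, read round as C4, N7, N10, C11, N1, N5. Its two carbons stand opposite each other, each flanked by two nitrogens. C4 carries a tert-butyl group and C11 carries one hydrogen. The alkyne is ethyne: C8 and C2, joined by a triple bond, with one hydrogen on each.

Right side: one bicyclic molecule that holds every atom of both partners. C4 and C11 are its bridgeheads, each with four neighbours, and three bridges of two atoms each link them: N7-N10, N5-N1 and C8-C2. Within the former tetrazine ring, C4-N5, C4-N7, N1-C11 and N10-C11 drop to single bonds, and N5-N1 and N7-N10 rise to double bonds. C8-C2 is a double bond in the product.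

One set of geometries, optimised at B3LYP-D3(BJ)/def2-SVP, serves both levels; reaction energies are differences between the separate, relaxed molecules of the two sides; electronic energies in the gas phase are used throughout. For this step the calculation gives a reaction energy of -34.8 kcal/mol at B3LYP/def2-SVP and of -42.5 kcal/mol at B3LYP-D3(BJ)/def2-SVP; that is a shift of -7.7 kcal/mol. In this class, with 182 steps counted, the shift has its median at -8.8 kcal/mol; -11.0 kcal/mol to -6.9 kcal/mol holds eight of ten; this step, one of those counted, lies inside that span. With a further step of this class in hand, take 8.8 kcal/mol off the value at B3LYP/def2-SVP, and the result estimates that step's reaction energy at B3LYP-D3(BJ)/def2-SVP, usually to within 2.2 kcal/mol, as far as that span reaches from the median; it is the shift's spread that the margin measures: how near either level comes to the true value is another matter. This step by the rule: -34.8 kcal/mol less 8.8 kcal/mol comes to -43.6 kcal/mol, against -42.5 kcal/mol at B3LYP-D3(BJ)/def2-SVP, a gap of 1.1 kcal/mol, inside the margin; without the median shift the two values lie 7.7 kcal/mol apart.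

How often such an estimate holds was counted on some computed cases of the class; for further cases it may hold less often.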